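Which bonds have to be made and broken is read from the named atoms of the reaction `N[C:5](N)=[N:4][CH:6]=O>>N[CH:5](N)[N:4]=[C:6]=O`. A carbon-hydrogen bond forms, a carbon-hydrogen bond breaks, a carbon-nitrogen single bond becomes a double bond and a carbon-nitrogen double bond becomes a single bond: this step and the other members of its class, steps that start from one molecule, taken from two public data sets and computed anew, share this pattern of bonds. Of a structure only the changing bonds, and which of them have an atom in common, decide on membership; 8 non-hydrogen atoms is the largest member's size. The reactant, an uncharged open chain, is a guanidine with a formyl group on its imine nitrogen, N4. C5 is the guanidine carbon: it bears two amino groups and is doubly bonded to N4. N4 carries no hydrogen and is singly bonded to C6. C6 is the formyl carbon, doubly bonded to oxygen and bearing H6, the hydrogen that the step relocates. C5 and C6 have no bond to each other; N4 is their common neighbour. The C5-H6 bond forms and the C6-H6 bond breaks, so H6 changes carbon across N4. C6-N4 rises to a double bond and C5-N4 drops to a single bond. At the saddle point C5, N4, C6 and H6 form a ring of four atoms. New in the product is an isocyanate group, in which C6 bears no hydrogen and has double bonds to N4 and to oxygen, and C5 now bears the former H6 with its two amino groups. In this class one molecule passes through the saddle point; its barriers here are measured from the minimum at the reactant end of the path, at B3LYP-D3(BJ)/def2-SVP, gas phase, on that level's own geometries and harmonic frequencies. A barrier with zero-point energy is the electronic barrier plus the change in the energy that vibrations retain at absolute zero. In electronic energy the barrier is 54.8 kcal/mol, with zero-point energy 51.9 kcal/mol: this step's correction comes to -2.9 kcal/mol. -3.9 kcal/mol is the median correction over 46 of the class's steps, and -4.9 kcal/mol to -3.4 kcal/mol holds four in five of them; the step told here lies over that range. With 3.9 kcal/mol taken off, the electronic barrier met the barrier with zero-point energy within 1.0 kcal/mol in at least four of five counted steps; the same serves for a further step of the class. The rule's answer for this step is 50.9 kcal/mol, the calculated barrier 51.9 kcal/mol; they part by 1.0 kcal/mol: inside the margin; the margin is the greater distance from the median to an end of the range, so a step past the end nearer the median may still fall inside it.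

How often such an estimate holds was counted on some computed cases of the class; for further cases it may hold less often.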